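The azide `COC(=O)[N:7]=[N+:3]=[N-:9]` carries a methoxycarbonyl group on N7, one end of its chain of three nitrogen atoms; the other end, N9, bears a formal negative charge, and the central atom N3 a formal positive charge. The alkene `COC[C:8](C)=[CH2:6]` has two unlike ends: C8 carries a methyl group and a methoxymethyl group, whereas C6 is a methylene end. The product as drawn is `COC[C@:8]1(C)[N:9]=[N:3][N:7](C(=O)OC)[CH2:6]1`. The step drawn here, read from left to right, is a 1,3-dipolar cycloaddition of an azide to an alkene. Two bonds form between the two molecules, each a single bond from a nitrogen to a carbon. The nitrogen with the ester group bonds to the methylene carbon, and N7-C6 is the new bond there. The negatively charged end of the azide bonds to the substituted carbon, and N9-C8 is the new bond there. C6-C8 drops to a single bond, and N7-N3 drops to a single bond. A ring of five atoms closes, running C6, C8, N9, N3, N7, and its one double bond is drawn between N3 and N9. The formal charges on N3 and N9 are gone on the product side, where every atom is drawn neutral. C8 now bears four different substituents and is a stereocentre, drawn in one configuration. N7, bonded to two neighbours in the azide, has three in the ring product.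

The level is B3LYP-D3(BJ)/def2-SVP in the gas phase, for geometries and harmonic frequencies too; a reaction energy here is the product side's energy less the reactant side's, taken between the separate, relaxed molecules of the two sides; in this class two molecules become one. For this step the calculation gives a reaction energy of -31.3 kcal/mol in electronic energy and of -27.5 kcal/mol with zero-point energy: its correction is +3.8 kcal/mol. Zero-point energy is what vibrations hold even at absolute zero; two molecules end as one, so free motion has turned into further vibrations, and the product side holds more zero-point energy. Taking every class together, over 22,029 computed steps in which two molecules become one, none larger than 28 non-hydrogen atoms, the median correction is +4.5 kcal/mol, four in five from +3.4 kcal/mol to +5.6 kcal/mol; for a step whose class is not counted, that gives: electronic reaction energy plus 4.5 kcal/mol, margin 1.1 kcal/mol. That margin comes from the classes counted, most of them cycloadditions, and holds less often outside them. Narrowed to this class (636 counted steps) the median correction is +4.0 kcal/mol and four in five fall between +3.6 kcal/mol and +4.5 kcal/mol; this step's own correction lies inside that range. To estimate the reaction energy with zero-point energy of a further step of this class, add 4.0 kcal/mol to its electronic reaction energy and allow 0.5 kcal/mol, that range's farthest reach from its median; such a margin covers the correction alone and says nothing of how accurate either reaction energy is. This step by the coarser rule: -26.8 kcal/mol, against -27.5 kcal/mol from the calculation, a gap of 0.7 kcal/mol, inside that rule's margin of 1.1 kcal/mol. Worked with the class's median, -31.3 kcal/mol plus 4.0 kcal/mol comes to -27.3 kcal/mol, 0.2 kcal/mol from the computed -27.5 kcal/mol, inside the class's margin of 0.5 kcal/mol; here the class's rule comes nearer.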